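What do people mean by "the barrier" of `C/[C:5](c1ccc([N+](=O)[O-])cc1)=[S+:4]\[O-:6].CC(=O)[C:2]#[CH:3]>>CC(=O)[C:2]1=[CH:3][O:6][S:4][C@@:5]1(C)c1ccc([N+](=O)[O-])cc1`, when I keep seeing several different numbers for the same saddle point?

Two bonds have to be made, C5-C2 and O6-C3. C5-S4 drops to a single bond, and C2-C3 goes from a triple bond to a double bond. In the sulfine, S4 carries a formal positive charge and O6 a formal negative one; in the product both are neutral. C5 bears a methyl group and a nitrophenyl ring, C2 bears an acetyl group, and C3 bears a hydrogen. The product holds a ring of five atoms: C5, S4, O6, C3 and C2. The transition state has these same reacting atoms arranged in a ring of five atoms.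

The step drawn here, read from left to right, is a 1,3-dipolar cycloaddition of a sulfine (a thiocarbonyl oxide) to an alkyne.

So there is one saddle point to reach, and you can put four questions to it. How high does it stand? From which starting point is the height counted? How far does the figure move when the energy is recomputed by another method on the same structures? And what does a surrounding medium do to it?

Let us fix the terms of the count: energies are given in electronic energy at ωB97M-V/def2-TZVP//B3LYP-D3(BJ)/def2-SVP in the gas phase, unless something else is named, and a barrier is counted from the separated molecules. The calculation then gives the step a barrier in electronic energy above the separated molecules at ωB97M-V/def2-TZVP//B3LYP-D3(BJ)/def2-SVP in the gas phase that comes to 16.0 kcal/mol.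

That zero is the pair of separated molecules. Where else can the count begin? The calculation also arrives at a barrier in electronic energy above the complex of the two partners at ωB97M-V/def2-TZVP//B3LYP-D3(BJ)/def2-SVP in the gas phase that comes to 24.5 kcal/mol. Both figures belong to one and the same saddle point, and what differs is the zero.

How far apart do the two zeros lie at the level that produced the geometries? Counted from the complex of the two partners the barrier in electronic energy at B3LYP-D3(BJ)/def2-SVP in the gas phase is 11.9 kcal/mol higher than counted from the separated molecules. Keep basis-set superposition in mind: with a double-zeta basis, partners that sit close use each other's basis functions, so the complex and the saddle point both come out a few kcal/mol too low relative to the separated molecules.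

Now hold the structures fixed and change the method of the energy alone. Keeping the structures of the saddle point and of the minima on both sides as B3LYP-D3(BJ)/def2-SVP gave them, the barrier in electronic energy above the separated molecules in the gas phase is 3.9 kcal/mol at B3LYP-D3(BJ)/def2-SVP, 8.1 kcal/mol at M06-2X/6-31G(d), 16.2 kcal/mol at M06-2X/def2-TZVP, 9.5 kcal/mol at ωB97X-D/def2-SVP and 16.0 kcal/mol at ωB97M-V/def2-TZVP. Now take the shifts one at a time. To begin with, going from B3LYP-D3(BJ)/def2-SVP to M06-2X/6-31G(d)//B3LYP-D3(BJ)/def2-SVP, in electronic energy in the gas phase, raises the barrier, counted from the separated molecules, by 4.2 kcal/mol. Next, going from B3LYP-D3(BJ)/def2-SVP to M06-2X/def2-TZVP//B3LYP-D3(BJ)/def2-SVP, in electronic energy in the gas phase, raises the barrier, counted from the separated molecules, by 12.3 kcal/mol. And then, going from B3LYP-D3(BJ)/def2-SVP to ωB97X-D/def2-SVP//B3LYP-D3(BJ)/def2-SVP, in electronic energy in the gas phase, raises the barrier, counted from the separated molecules, by 5.6 kcal/mol.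

Last comes the medium, with two continuum models for each of two solvents. Going from the gas phase to a conductor-like polarizable continuum model of toluene at B3LYP-D3(BJ)/def2-SVP, in electronic energy, raises the barrier, counted from the separated molecules, by 2.2 kcal/mol, while going from the gas phase to the SMD (solvation model based on density) continuum model of toluene at B3LYP-D3(BJ)/def2-SVP, in electronic energy, raises the barrier, counted from the separated molecules, by 3.0 kcal/mol. In the other solvent, going from the gas phase to a conductor-like polarizable continuum model of acetonitrile at B3LYP-D3(BJ)/def2-SVP, in electronic energy, raises the barrier, counted from the separated molecules, by 4.1 kcal/mol, while going from the gas phase to the SMD (solvation model based on density) continuum model of acetonitrile at B3LYP-D3(BJ)/def2-SVP, in electronic energy, raises the barrier, counted from the separated molecules, by 4.2 kcal/mol.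

And where does the step lead? The path shows a -53.7 kcal/mol reaction energy in electronic energy between the minima at the two ends of the path at B3LYP-D3(BJ)/def2-SVP in the gas phase. The step ends with a -46.7 kcal/mol reaction energy in electronic energy between the minima at the two ends of the path at ωB97M-V/def2-TZVP//B3LYP-D3(BJ)/def2-SVP in the gas phase.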